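`[O:5]=[CH2:4].O=[NH:2]`

Two bonds have to be made and one has to be broken: C4-H2 forms, O5-N2 forms, and N2-H2 breaks. The carbonyl bond C4-O5 of `[O:5]=[CH2:4]` drops to a single bond as drawn in the product. The partner is `O=[NH:2]`, whose nitrogen N2 carries the hydrogen H2 that ends on carbon, and the product is `O=[N:2][O:5][CH3:4]`, in which O5 links C4 and N2. The whole change reads `[O:5]=[CH2:4].O=[NH:2]>>O=[N:2][O:5][CH3:4]`.

The four reacting atoms, C4, O5, N2 and H2, are each joined to two of the others once old and new bonds are counted alike, and at the saddle point they form a ring of four atoms. The saddle point and the minima on both sides were optimised at B3LYP-D3(BJ)/def2-SVP, in the gas phase; each of the other levels discussed below enters as a single point on those structures.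

What this case can show is limited to one matter. How high is the climb to this saddle point at the level of the optimisation, and what does each of the other levels make of it? A convention is needed before any energy is quoted: barriers are counted from the separated molecules; unless something else is named they are given in electronic energy, in the gas phase, at B3LYP-D3(BJ)/def2-SVP.

As for the barriers themselves, with the saddle point and the minima on both sides kept as optimised at B3LYP-D3(BJ)/def2-SVP, the barrier in electronic energy above the separated molecules in the gas phase comes to 20.7 kcal/mol at B3LYP-D3(BJ)/def2-SVP, 22.6 kcal/mol at B3LYP/def2-SVP and 30.8 kcal/mol at M06-2X/def2-TZVP.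

The comparison of the two levels that share a basis set isolates one term: at B3LYP-D3(BJ)/def2-SVP, in electronic energy, the D3(BJ) dispersion term lowers the barrier, counted from the separated molecules, by 1.9 kcal/mol. The remaining comparison changes both ingredients of the level at once, and the calculation does not separate them: set against B3LYP-D3(BJ)/def2-SVP, M06-2X/def2-TZVP//B3LYP-D3(BJ)/def2-SVP raises the barrier, counted from the separated molecules, by 10.1 kcal/mol, both in electronic energy in the gas phase.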